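`C[C:5](C)=[C:2](N)[N:3](N)[C:7](N)=O`

Four atoms carry the whole change, and at the saddle point they stand as a ring of four: C5, C2, N3 and C7. In the starting molecule `C[C:5](C)=[C:2](N)[N:3](N)[C:7](N)=O` all of them lie in a chain. C5, which bears two methyl groups, is doubly bonded to C2; C2 carries an amino group and is singly bonded to N3; N3 holds an amino group of its own and the carbonyl carbon C7 of the carbamoyl group.

What has to happen to reach `C[C:5](C)([C:7](N)=O)/[C:2](N)=[N:3]/N`? The carbamoyl group leaves the nitrogen and arrives at the carbon two atoms away. N3-C7 breaks and C7-C5 forms. The atoms in between adjust in the same step: C2-C5 drops to a single bond, and N3-C2 rises to a double bond. C5 ends with four carbon neighbours, and N3 ends as the nitrogen of a carbon-nitrogen double bond that still carries its amino group.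

How high is the saddle point through which C7 passes from N3 to C5? An energy needs a convention, and here barriers are counted from the minimum at the reactant end of the path; unless something else is named they are given in electronic energy, in the gas phase, at B3LYP-D3(BJ)/def2-SVP. The saddle point and the minima on either side of it were optimised at B3LYP-D3(BJ)/def2-SVP, and for the migration the calculation finds a barrier of 49.5 kcal/mol in electronic energy above the minimum at the reactant end of the path at B3LYP-D3(BJ)/def2-SVP in the gas phase.

Where does the product end lie relative to the reactant end? Between the two ends of the path the same treatment returns a -5.1 kcal/mol reaction energy in electronic energy between the minima at the two ends of the path at B3LYP-D3(BJ)/def2-SVP in the gas phase.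

What does a single point on these structures with the dispersion term left out give? The climb comes out as a barrier of 49.5 kcal/mol in electronic energy above the minimum at the reactant end of the path at B3LYP/def2-SVP//B3LYP-D3(BJ)/def2-SVP in the gas phase. As for the shift, set against B3LYP-D3(BJ)/def2-SVP, B3LYP/def2-SVP//B3LYP-D3(BJ)/def2-SVP moves the barrier, counted from the minimum at the reactant end of the path, by 0.0 kcal/mol, which counts as about the same, both in electronic energy in the gas phase. The accompanying value for the whole step is a -4.5 kcal/mol reaction energy in electronic energy between the minima at the two ends of the path at B3LYP/def2-SVP//B3LYP-D3(BJ)/def2-SVP in the gas phase.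

And what of the remaining level, which differs in both its functional and its basis set? Here the single points yield a barrier of 48.6 kcal/mol in electronic energy above the minimum at the reactant end of the path at ωB97M-V/def2-TZVP//B3LYP-D3(BJ)/def2-SVP in the gas phase, and for the step as a whole a -7.5 kcal/mol reaction energy in electronic energy between the minima at the two ends of the path at ωB97M-V/def2-TZVP//B3LYP-D3(BJ)/def2-SVP in the gas phase. For the barrier, set against B3LYP-D3(BJ)/def2-SVP, ωB97M-V/def2-TZVP//B3LYP-D3(BJ)/def2-SVP moves the barrier, counted from the minimum at the reactant end of the path, by 0.9 kcal/mol, which counts as about the same, both in electronic energy in the gas phase.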